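`FC(F)(F)[n:1]1[n:3][n:7][c:6](-c2ccccc2)[n:2]1`

The question is what exchanging the propyl group on N1 for a trifluoromethyl group does to the loss of dinitrogen from a phenyl-bearing ring, both in the barrier and at the transition state.

The two reactants are `FC(F)(F)[n:1]1[n:3][n:7][c:6](-c2ccccc2)[n:2]1` and `CCC[n:1]1[n:3][n:7][c:6](-c2ccccc2)[n:2]1`. Each is a five-membered ring of four nitrogens and one carbon. The varied group sits on N1, an atom that is itself part of the reaction: N1-N3 breaks. The phenyl group sits on C6, at the other breaking bond, C6-N7. N3 and N7 leave as dinitrogen. What remains is a chain running from N1 through N2 to C6, drawn with a formal negative charge on N1, a formal positive charge on N2 and a triple bond between N2 and C6.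

The forecaster reasoned that the trifluoromethyl group would pull density away from N1 and weaken the delocalisation of the ring, and that this would raise the reactant. It argued that negative charge should gather on N1 during the stretching of N1-N3, and that the trifluoromethyl group would stabilise that charge. The forecaster thought that the propyl group would push density toward that nitrogen and make it less comfortable. The forecaster expected both effects to point one way and give the trifluoromethyl member the lower barrier. The forecaster thought the gap would stay limited, because the charge on N1 should be only partly developed at the transition state.

Barriers are counted from the minimum at the reactant end of the path; unless something else is named they are given in electronic energy, in the gas phase, at ωB97M-V/def2-TZVP//B3LYP-D3(BJ)/def2-SVP. The blind forecast that the trifluoromethyl member would have the lower barrier holds: the barrier in electronic energy above the minimum at the reactant end of the path at ωB97M-V/def2-TZVP//B3LYP-D3(BJ)/def2-SVP in the gas phase for the propyl member, 52.2 kcal/mol, is higher than that for the trifluoromethyl member, 37.2 kcal/mol. On the size of the separation, the blind forecast of 4.0 kcal/mol for the gap by which the trifluoromethyl member would lie below the other, both barriers taken in electronic energy above the minimum at the reactant end of the path at ωB97M-V/def2-TZVP//B3LYP-D3(BJ)/def2-SVP in the gas phase, came out 11.0 kcal/mol too small. In the calculation, the barrier in electronic energy above the minimum at the reactant end of the path at ωB97M-V/def2-TZVP//B3LYP-D3(BJ)/def2-SVP in the gas phase of the propyl member lies 15.0 kcal/mol above that of the trifluoromethyl member.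

Next come the transition states of the two members. The varied group stands on N1. The bond to ask about now is N1-N3. N1-N3 at the transition state of the propyl member, 2.16 Å, is shorter than that bond at the transition state of the trifluoromethyl member, 2.21 Å. The other breaking bond stands at C6, the atom that carries the phenyl group. C6-N7 at the transition state of the propyl member, 1.83 Å, is longer than that bond at the transition state of the trifluoromethyl member, 1.75 Å.

Bond orders are Wiberg bond orders in the IAO basis, at B3LYP-D3(BJ)/def2-SVP. Read that way, the mean share of their change in bond order that the two breaking bonds have made at the transition state of the trifluoromethyl member, 67%, and that at the transition state of the propyl member, 69%, are about the same. On how evenly the two bonds change, the calculation finds a synchronicity of 0.86 at the transition state of the trifluoromethyl member and a synchronicity of 0.91 at the transition state of the propyl member. The transition state is late in both members. For where the step ends, the reaction energy in electronic energy between the minima at the two ends of the path at ωB97M-V/def2-TZVP//B3LYP-D3(BJ)/def2-SVP in the gas phase for the propyl member, 27.4 kcal/mol, is higher than that for the trifluoromethyl member, 7.5 kcal/mol.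

Does the C6-N7 distance at the transition state go along with the barrier in this pair?

In this pair the lower barrier in electronic energy above the minimum at the reactant end of the path at ωB97M-V/def2-TZVP//B3LYP-D3(BJ)/def2-SVP in the gas phase goes with the shorter C6-N7 distance at the transition state.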